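Two bonds have to be made in `C[N-:4][N+:7]#[C:8]c1ccc(C#N)cc1.COC(=O)[C:9]#[N:1]>>COC(=O)[c:9]1[n:4](C)[n:7][c:8](-c2ccc(C#N)cc2)[n:1]1`: C8-N1 and N4-C9. No bond is drawn as breaking outright. C8-N7 and N1-C9, however, are drawn as triple bonds on the left of the arrow and as ring bonds on the right. One reactant, `C[N-:4][N+:7]#[C:8]c1ccc(C#N)cc1`, holds a chain of three atoms, N4, N7 and C8. N4 carries a methyl group and the negative formal charge, N7 carries the positive formal charge, and C8 carries a benzene ring with a cyano group in the para position. That cyano group is drawn alike on both sides of the arrow. The other reactant, `COC(=O)[C:9]#[N:1]`, has C9 triply bonded to N1, and C9 also carries the methyl ester group. The labels pair the ends: C8 meets N1, and N4 meets C9. N1 and C9 stay bonded to each other, so the two reactants are joined at both ends. The drawn product is `COC(=O)[c:9]1[n:1][c:8](-c2ccc(C#N)cc2)[n:7][n:4]1C`. It holds a five-membered ring of three nitrogen atoms and two carbon atoms. In it the methyl group stands on N4, the ester group on C9 and the cyanophenyl group on C8. The step drawn here, read from left to right, is a 1,3-dipolar cycloaddition of a nitrile imine to a cyano group.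

The drawing leaves open the energy along the way and the place of the transition state on it. Unless something else is named, an energy here is an electronic energy at B3LYP-D3(BJ)/def2-SVP in the gas phase and a barrier is counted from the complex of the two partners. By bond order is meant the Wiberg bond order in the IAO basis, by charge the IAO charge. The atoms to look at are C8 with N1 and N4 with C9. On the computed path, at 24% of the stretch of the path in which the bonds change, the electronic energy at B3LYP-D3(BJ)/def2-SVP in the gas phase is 7.7 kcal/mol above the complex of the two partners, with C8-N1 at 2.25 Å (bond order 0.19), N4-C9 at 2.33 Å (0.16). Where does the transition state lie? The transition state is reached at 31% of the stretch of the path in which the bonds change. How high is it? The calculation yields a barrier that comes to 8.1 kcal/mol above the complex of the two partners, in electronic energy at B3LYP-D3(BJ)/def2-SVP in the gas phase, and beside it stands a barrier that comes to 9.5 kcal/mol above the complex of the two partners, in electronic energy at ωB97M-V/def2-TZVP//B3LYP-D3(BJ)/def2-SVP in the gas phase. How far have the two forming bonds come at the transition state, counted in bond order? The two forming bonds have made 18% of their change in bond order at the transition state, on average: by that measure (under 40% early, over 60% late) it is early; where it lies on the way, in per cent of the stretch, is another measure. The path has a single stage.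

The same atoms, C8, N1, N4 and C9, are the ones to look at once more. At 96% of the stretch of the path in which the bonds change, the electronic energy at B3LYP-D3(BJ)/def2-SVP in the gas phase is 60.3 kcal/mol below the complex of the two partners, with C8-N1 at 1.43 Å (bond order 1.21), N4-C9 at 1.43 Å (1.18). At 96% of that stretch the path is not yet at its end: the energy there lies 24.3 kcal/mol above the minimum at the product end of the path. The computed step has a -84.6 kcal/mol reaction energy between the minima at the two ends of the path, in electronic energy at B3LYP-D3(BJ)/def2-SVP in the gas phase.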